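`C[N:5]1C[C:1](O)=[C:7](O)[C:2]1=[O:4]`

What sits at the reacting atoms, as you see them drawn? N5 bears a methyl group, C1 and C7 each bear a hydroxyl group, and C2 is a carbonyl carbon with O4 as its oxygen: `C[N:5]1C[C:1](O)=[C:7](O)[C:2]1=[O:4]>>C[N:5]1C[C@@:1]1(O)[C:7](O)=[C:2]=[O:4]`. The bonds that change in this step: a carbon-nitrogen bond forms, a carbon-nitrogen bond breaks, a carbon-carbon single bond becomes a double bond and a carbon-carbon double bond becomes a single bond; the members of its class, steps that start from one molecule, drawn from two public data sets and recomputed here, share this pattern. Membership goes by the changing bonds and by which of them share an atom, not by what else the molecule bears; the largest member has 9 non-hydrogen atoms.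

Start with the reactant, a cyclic amide with an enediol in its five-membered ring. What links what in that ring? N5 is bonded to C2 and to a methylene carbon, the methylene carbon to C1, C1 by a double bond to C7, and C7 to C2. Now, which bonds change? The new bond is N5-C1, and N5-C2 breaks. What happens between the carbons? C7-C1 drops to a single bond, and C2-C7 rises to a double bond. And what do you find in the product that was absent from the reactant? You find a three-membered ring, an aziridine, made of N5, the methylene carbon and C1. C1 now bears its hydroxyl group and, outside that ring, C7. C7 bears its hydroxyl group and a double bond to C2. C2 is now the middle carbon of a ketene, with double bonds to C7 and O4, and it has no bond to nitrogen.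

In this class one molecule passes through the saddle point; its barriers here are measured from the minimum at the reactant end of the path, at B3LYP-D3(BJ)/def2-SVP, gas phase, on that level's own geometries and harmonic frequencies. Vibrations keep half a quantum each even at absolute zero: the zero-point energy; its change on the way to the saddle point goes into the barrier. -2.2 kcal/mol: that is the correction of this step, whose barrier is 81.2 kcal/mol in electronic energy and 79.0 kcal/mol with zero-point energy. Counted over 165 of the class's steps, the correction has a median of -1.8 kcal/mol; the middle four fifths reach from -2.9 kcal/mol to -1.1 kcal/mol; the step told here lies inside that range. For a further step of the class: its electronic barrier less 1.8 kcal/mol, margin 1.1 kcal/mol: enough in at least four of five counted steps. Here: 79.4 kcal/mol with the median correction, 79.0 kcal/mol by the calculation: 0.4 kcal/mol apart, inside the margin.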